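Exam question: follow the step `COc1ccc([C:2]2([C:3](=[O:1])[N-:5][Cl:7])CCC2)cc1>>COc1ccc([C:2]2([N:5]=[C:3]=[O:1])CCC2)cc1.[Cl-:7]` from its reactant end to its product end and state its barrier.

The step drawn here, read from left to right, is a Hofmann rearrangement of an N-haloamide anion to an isocyanate and a halide ion.

The reactant holds a four-membered ring of carbon atoms and, separately, a benzene ring with a methoxy group. C2 is the ring carbon that bears the benzene ring and also the carbonyl carbon C3. C3 is double-bonded to O1 and single-bonded to N5. N5 has the formal negative charge and a single bond to Cl7.

On the product side N5 is bonded to C2, C3 is bound only to N5 and O1, and Cl7 stands alone as the chloride ion. Three drawn bonds are therefore at stake: C2-N5 forms, C2-C3 breaks and N5-Cl7 breaks. C2 thus changes its partner from C3 to N5, and C3-N5 rises to a double bond. The methoxy group, the benzene ring and the three methylene carbons of the small ring stay as drawn on both sides of the arrow. The drawing leaves open where the transition state lies and in what sequence the three bonds change.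

For what comes, unless something else is named, an energy here is an electronic energy at B3LYP-D3(BJ)/ma-def2-SVP (with p functions on hydrogen) in a conductor-like polarizable continuum model of water and a barrier is counted from the minimum at the reactant end of the path; the geometries were optimised in that medium too. By bond order is meant the Wiberg bond order in the IAO basis, by charge the IAO charge.

The atoms to watch at each point of the path are C2, C3, N5 and Cl7. In the calculation, 3% into the stretch of the path in which the bonds change, the electronic energy at B3LYP-D3(BJ)/ma-def2-SVP (with p functions on hydrogen) in a conductor-like polarizable continuum model of water stands at 4.4 kcal/mol above the minimum at the reactant end of the path; C2-N5 is 2.38 Å long (bond order 0.04), C2-C3 is 1.60 Å long (0.83), N5-Cl7 is 2.00 Å long (0.81).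

Where does the transition state lie? The transition state is reached at 30% of the stretch of the path in which the bonds change. How far have the bond changes come there? Judged by how far the bond changes have come at the transition state, 39% on average (under 40% early, over 60% late), the transition state is early; the per cent of the stretch says where it lies on the way, which is another measure. How high is the transition state? The computed climb comes out as a barrier of 11.7 kcal/mol above the minimum at the reactant end of the path, in electronic energy at B3LYP-D3(BJ)/ma-def2-SVP (with p functions on hydrogen) in a conductor-like polarizable continuum model of water. Beside that figure stands a barrier of 20.6 kcal/mol above the minimum at the reactant end of the path, in electronic energy at ωB97M-V/def2-TZVP//B3LYP-D3(BJ)/ma-def2-SVP (with p functions on hydrogen) in a conductor-like polarizable continuum model of water. The path runs in one stage.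

Do the three drawn bonds change together or one after the other? Along the path C2-N5 lags behind N5-Cl7, and along the path C2-N5 lags behind C2-C3. At which places on the path do the three changes reach their midpoints? N5-Cl7 is half changed at 25% of the stretch of the path in which the bonds change; C2-C3 is half changed at 35% of that stretch; C2-N5 is half changed at 60% of that stretch.

The label to look at now is N5, which is bound to C2 and C3 alone in the drawn product. On the computed path, 99% into the stretch of the path in which the bonds change, the electronic energy at B3LYP-D3(BJ)/ma-def2-SVP (with p functions on hydrogen) in a conductor-like polarizable continuum model of water stands at 33.0 kcal/mol below the minimum at the reactant end of the path; C2-N5 is 1.53 Å long (bond order 0.84), C2-C3 is 2.20 Å long (0.04), N5-Cl7 is 3.17 Å long (0.01). The path goes on beyond the point at 99% of that stretch: the energy there is still 13.8 kcal/mol above the minimum at the product end of the path. The step comes out with a -46.8 kcal/mol reaction energy between the minima at the two ends of the path, in electronic energy at B3LYP-D3(BJ)/ma-def2-SVP (with p functions on hydrogen) in a conductor-like polarizable continuum model of water. With the geometries unchanged, a better level, ωB97M-V/def2-TZVP, gives this step a reaction energy of -39.4 kcal/mol.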